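What exactly changes between the two sides of this step, `C[N+:7](=[CH2:9])[C-:6](CC#N)[CH:8]=[C:4](C)[CH3:5]>>C[N:7]([CH3:9])/[C:6](CC#N)=[CH:8]\[C:4](C)=[CH2:5]`?

The bond to be made is H5-C9, and the bond to be broken is H5-C5. The step drawn here, read from left to right, is a [1,6] shift of hydrogen from a methyl group, cis to the dipole on the far carbon of the vinyl group, to the methylene end of a vinyl azomethine ylide, giving an N-methyl-1-aminodiene. On the left stands a neutral molecule with two formal charges: N7 carries the plus charge and C6 the minus charge. N7 is bonded to a methyl group and to C6, and it is double-bonded to C9, a methylene carbon. C6 bears a cyanomethyl group and C8. C8 carries one hydrogen and is double-bonded to C4, and C4 bears two methyl groups, one of which is C5 with H5 on it. On the right, the drawing has no formal charges. C9 is now a methyl group, with the former H5 as its third hydrogen, and C5 is a methylene end with two hydrogens. N7-C9 drops to a single bond, which leaves N7 with two methyl groups and C6. C8-C6 rises to a double bond, and C4-C8 drops to a single bond. C5-C4 rises to a double bond, and the chain C6, C8, C4, C5 is the diene. The drawing of the product places N7 and C4 on the same side of C8-C6, and the cyanomethyl group on the other.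

Each reaction energy is taken between the reactant and the product, each at its lowest located minimum; the geometries come from B3LYP-D3(BJ)/def2-SVP and stay the same at both levels; the energies are electronic, in the gas phase. The reaction energy of this step is -19.1 kcal/mol at B3LYP-D3(BJ)/def2-SVP, -23.7 kcal/mol at ωB97M-V/def2-TZVP: a shift of -4.6 kcal/mol. Over 127 counted steps of this class, the same change of level shifts the reaction energy by -4.5 kcal/mol in the median, by -5.7 kcal/mol to -3.3 kcal/mol in eight of ten; this step, one of those counted, lies inside that span. For a further step of this class, its reaction energy at B3LYP-D3(BJ)/def2-SVP less 4.5 kcal/mol stands for the one at ωB97M-V/def2-TZVP, usually to within 1.2 kcal/mol (how far that span reaches from its median); what the margin covers is the shift's spread among the counted steps, not the error of either level. Applied to this step, the rule turns -19.1 kcal/mol into -23.6 kcal/mol (less 4.5 kcal/mol), against -23.7 kcal/mol at ωB97M-V/def2-TZVP, a gap of 0.1 kcal/mol, inside the margin; taken over unchanged, the value at B3LYP-D3(BJ)/def2-SVP would lie 4.6 kcal/mol from the one at ωB97M-V/def2-TZVP.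

How often such an estimate holds was counted on some computed cases of the class; for further cases it may hold less often.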